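Which bonds have to be made and broken in `C[C:4](C)=[S+:7][O-:8].Brc1ccc([C:1]#[CH:2])cc1>>C[C:4]1(C)[S:7][O:8][C:1](c2ccc(Br)cc2)=[CH:2]1`, and what are the molecules on its two sides?

As drawn, from left to right, this step is a 1,3-dipolar cycloaddition of a sulfine (a thiocarbonyl oxide) to an alkyne.

Two bonds form: C4-C2 and O8-C1. C4-S7 drops to a single bond. C1 and C2 are joined by a triple bond on the left and by a double bond on the right. As drawn, no pair of bonded atoms comes apart, and the answer to the second half of the question lies in the substituents.

On the left, the sulfine has C4 as its only carbon of the reacting unit, carrying two methyl groups and doubly bonded to S7. S7 bears a formal positive charge and O8, its neighbour, a formal negative charge. The alkyne is terminal: C2 carries a hydrogen, and C1 carries a phenyl ring with a bromine atom para to the alkyne.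

On the right stands one molecule with no formal charges, a ring of five atoms running C4, S7, O8, C1, C2 and back to C4. In it, C4 has four single bonds, to the two methyl carbons, S7 and C2. C1 is bonded to O8, C2 and the phenyl ring.

Reaction energies are differences between the separate, relaxed molecules of the two sides; the energies are electronic, in the gas phase; the geometries come from B3LYP-D3(BJ)/def2-SVP and stay the same at both levels.

This step's reaction energy reads -59.9 kcal/mol at B3LYP-D3(BJ)/def2-SVP and -41.5 kcal/mol at B3LYP-D3(BJ)/def2-TZVP; that is a shift of +18.4 kcal/mol.

In this class, with 679 steps counted, the shift has a median of +19.0 kcal/mol, eight of ten from +17.7 kcal/mol to +20.7 kcal/mol; this step, one of those counted, lies inside that span.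

With a further step of this class in hand, its reaction energy at B3LYP-D3(BJ)/def2-SVP plus 19.0 kcal/mol stands for the one at B3LYP-D3(BJ)/def2-TZVP, give or take 1.7 kcal/mol, that span's farthest reach from its median; the margin is on the shift between the two levels alone, not on how accurate either level is.

Worked on this step, -59.9 kcal/mol plus 19.0 kcal/mol makes -40.9 kcal/mol, against -41.5 kcal/mol at B3LYP-D3(BJ)/def2-TZVP, 0.6 kcal/mol away, inside the margin.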